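The reactant `F[C:5]1=[C:9](Cl)[O:7][C:10](=[O:1])[C:2]1=[O:4]` is a five-membered ring. Fluorine sits on C5 and chlorine on C9, and these two carbons share the ring double bond. C9 is bound to the ring oxygen O7, which links it to C10. C10 carries the carbonyl oxygen O1 and is joined to C2, another carbonyl carbon, which bears O4 and closes the ring back to C5. The step as drawn is `F[C:5]1=[C:9](Cl)[O:7][C:10](=[O:1])[C:2]1=[O:4]>>[O+:1]#[C-:10].F[C:5]([C:9](Cl)=[O:7])=[C:2]=[O:4]`. The step drawn here, read from left to right, is a loss of carbon monoxide from a furan-2,3-dione to an alpha-oxoketene. Two bonds break, O7-C10 and C10-C2, and both end at C10, which leaves with O1.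

The forecaster reasoned that two carbonyl groups side by side repel each other electronically. It expected the loss of one of them as a stable diatomic to relieve that repulsion and to leave the breaking bonds weak from the start. The forecaster argued that the transition state must still stretch two sigma bonds at once. For the overall energy, the forecaster reasoned that two sigma bonds are traded for the triple bond of carbon monoxide, a carbon-carbon double bond in the ketene and a new carbonyl on C9, mistakenly leaving out the pi bond lost as C5-C9 drops to a single bond. It expected that balance to lie downhill despite the cost of an electron-poor ketene.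

Unless something else is named, barriers are counted from the reactant at its lowest located minimum and given in electronic energy, in the gas phase, at ωB97M-V/def2-TZVP//B3LYP-D3(BJ)/def2-SVP. The calculation finds a 22.1 kcal/mol barrier at ωB97M-V/def2-TZVP//B3LYP-D3(BJ)/def2-SVP in the gas phase, in electronic energy, above the reactant at its lowest located minimum. The blind forecast of 33.0 kcal/mol for the barrier in electronic energy above the reactant at its lowest located minimum at ωB97M-V/def2-TZVP//B3LYP-D3(BJ)/def2-SVP in the gas phase turned out 10.9 kcal/mol too high.

Zero-point energy is the vibrational energy that every molecule retains in its lowest vibrational state. With that term in place, the climb comes out as a 19.3 kcal/mol barrier at ωB97M-V/def2-TZVP//B3LYP-D3(BJ)/def2-SVP in the gas phase, in electronic energy with zero-point energy, above the reactant at its lowest located minimum. Enthalpy is the next kind of energy, with a 20.1 kcal/mol barrier at ωB97M-V/def2-TZVP//B3LYP-D3(BJ)/def2-SVP in the gas phase, in enthalpy, above the reactant at its lowest located minimum. Free energy comes next and gives an 18.1 kcal/mol barrier at ωB97M-V/def2-TZVP//B3LYP-D3(BJ)/def2-SVP in the gas phase, in free energy (harmonic, 1 atm), above the reactant at its lowest located minimum. Treating the low modes after Grimme yields an 18.4 kcal/mol barrier at ωB97M-V/def2-TZVP//B3LYP-D3(BJ)/def2-SVP in the gas phase, in free energy (low modes after Grimme, 1 atm), above the reactant at its lowest located minimum. The other standard state gives an 18.1 kcal/mol barrier at ωB97M-V/def2-TZVP//B3LYP-D3(BJ)/def2-SVP in the gas phase, in free energy (harmonic, 1 M), above the reactant at its lowest located minimum, and with the Grimme treatment an 18.4 kcal/mol barrier at ωB97M-V/def2-TZVP//B3LYP-D3(BJ)/def2-SVP in the gas phase, in free energy (low modes after Grimme, 1 M), above the reactant at its lowest located minimum.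

The count can also start from the end of the path itself, and there the calculation has a 22.1 kcal/mol barrier at ωB97M-V/def2-TZVP//B3LYP-D3(BJ)/def2-SVP in the gas phase, in electronic energy, above the minimum at the reactant end of the path.

What remains is where the step leads. The step has a reaction energy of 8.8 kcal/mol at ωB97M-V/def2-TZVP//B3LYP-D3(BJ)/def2-SVP in the gas phase, in electronic energy, between the minima at the two ends of the path. The calculation adds a reaction energy of 13.1 kcal/mol at B3LYP-D3(BJ)/def2-SVP in the gas phase, in electronic energy, between the minima at the two ends of the path. It also reports a reaction energy of 10.7 kcal/mol at ωB97M-V/def2-TZVP//B3LYP-D3(BJ)/def2-SVP in the gas phase, in electronic energy, between the separate, relaxed molecules of the two sides. The blind forecast of -4.0 kcal/mol for the reaction energy in electronic energy between the separate, relaxed molecules of the two sides at ωB97M-V/def2-TZVP//B3LYP-D3(BJ)/def2-SVP in the gas phase turned out 14.7 kcal/mol too low.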